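Let's begin with the structures, class: `COc1cc[n:7]cc1.CCC[CH2:2][Br:4]>>CCC[CH2:2][n+:7]1ccc(OC)cc1.[Br-:4]`. The molecule on the left has a six-membered ring holding one nitrogen. That nitrogen is N7, and each of its two neighbours is a ring carbon bearing a hydrogen. A methoxy group stands on the ring carbon across from N7. Now look at the molecule on the right. C2 is a methylene carbon, and it carries Br4 and a propyl chain. What changes? Compare the two sides and you see that N7-C2 forms and C2-Br4 breaks. N7 ends up with a formal positive charge, and Br4 leaves as bromide.

The step drawn here, read from left to right, is a Menshutkin-type alkylation of an azine at nitrogen by an alkyl halide.

So how high is the barrier? Is there one number for it, or are there several? And what happens to it when you change the kind of energy, the level or the medium?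

What follows is electronic energy at ωB97M-V/def2-TZVP on geometries from B3LYP-D3(BJ)/ma-def2-SVP (with p functions on hydrogen) in a conductor-like polarizable continuum model of acetonitrile wherever nothing else is named, with each barrier counted from the separated molecules; the geometries were optimised in that medium too. For this step, the calculation finds a barrier of 15.2 kcal/mol in electronic energy above the separated molecules at ωB97M-V/def2-TZVP//B3LYP-D3(BJ)/ma-def2-SVP (with p functions on hydrogen) in a conductor-like polarizable continuum model of acetonitrile.

Now let's go through the kinds of energy. What about zero-point energy? With it included, the step has a barrier of 15.5 kcal/mol in electronic energy with zero-point energy above the separated molecules at ωB97M-V/def2-TZVP//B3LYP-D3(BJ)/ma-def2-SVP (with p functions on hydrogen) in a conductor-like polarizable continuum model of acetonitrile. And enthalpy? Here you get a barrier of 15.8 kcal/mol in enthalpy above the separated molecules at ωB97M-V/def2-TZVP//B3LYP-D3(BJ)/ma-def2-SVP (with p functions on hydrogen) in a conductor-like polarizable continuum model of acetonitrile. Next comes free energy, where the step has a barrier of 26.0 kcal/mol in free energy (harmonic, 1 atm) above the separated molecules at ωB97M-V/def2-TZVP//B3LYP-D3(BJ)/ma-def2-SVP (with p functions on hydrogen) in a conductor-like polarizable continuum model of acetonitrile. Change how the low modes are treated, and the same saddle point shows a barrier of 28.0 kcal/mol in free energy (low modes after Grimme, 1 atm) above the separated molecules at ωB97M-V/def2-TZVP//B3LYP-D3(BJ)/ma-def2-SVP (with p functions on hydrogen) in a conductor-like polarizable continuum model of acetonitrile.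

One more choice remains. The standard state is the pressure or concentration at which each species is taken to stand when its free energy is quoted. Switch that reference, and you find a barrier of 24.1 kcal/mol in free energy (harmonic, 1 M) above the separated molecules at ωB97M-V/def2-TZVP//B3LYP-D3(BJ)/ma-def2-SVP (with p functions on hydrogen) in a conductor-like polarizable continuum model of acetonitrile. Apply both changes, and the step has a barrier of 26.1 kcal/mol in free energy (low modes after Grimme, 1 M) above the separated molecules at ωB97M-V/def2-TZVP//B3LYP-D3(BJ)/ma-def2-SVP (with p functions on hydrogen) in a conductor-like polarizable continuum model of acetonitrile.

Now hold the geometries and vary the level of theory. Keeping the structures of the saddle point and of the minima on both sides as B3LYP-D3(BJ)/ma-def2-SVP (with p functions on hydrogen) gave them, the barrier in electronic energy above the separated molecules in a conductor-like polarizable continuum model of acetonitrile is 10.1 kcal/mol at B3LYP-D3(BJ)/ma-def2-SVP (with p functions on hydrogen), 16.0 kcal/mol at M06-2X/def2-TZVP, 13.9 kcal/mol at PBE0-D3(BJ)/def2-TZVP and 15.2 kcal/mol at ωB97M-V/def2-TZVP.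

And the medium? Going from the gas phase to a conductor-like polarizable continuum model of acetonitrile at B3LYP-D3(BJ)/ma-def2-SVP (with p functions on hydrogen), both on the geometries optimised in a conductor-like polarizable continuum model of acetonitrile, in electronic energy, lowers the barrier, counted from the separated molecules, by 5.8 kcal/mol. Next, going from the gas phase to a conductor-like polarizable continuum model of dichloromethane at B3LYP-D3(BJ)/ma-def2-SVP (with p functions on hydrogen), both on the geometries optimised in a conductor-like polarizable continuum model of acetonitrile, in electronic energy, lowers the barrier, counted from the separated molecules, by 5.1 kcal/mol. Finally, going from the gas phase to a conductor-like polarizable continuum model of water at B3LYP-D3(BJ)/ma-def2-SVP (with p functions on hydrogen), both on the geometries optimised in a conductor-like polarizable continuum model of acetonitrile, in electronic energy, lowers the barrier, counted from the separated molecules, by 5.9 kcal/mol.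

Where does the step lead?

The step shows a reaction energy in electronic energy between the minima at the two ends of the path at B3LYP-D3(BJ)/ma-def2-SVP (with p functions on hydrogen) in a conductor-like polarizable continuum model of acetonitrile that comes to -26.2 kcal/mol.

The step has a reaction energy in electronic energy between the minima at the two ends of the path at ωB97M-V/def2-TZVP//B3LYP-D3(BJ)/ma-def2-SVP (with p functions on hydrogen) in a conductor-like polarizable continuum model of acetonitrile that comes to -22.7 kcal/mol.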